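The bonds to be made and broken stand in this reaction: `CN(C)[O:4][CH2:9][NH:2][CH3:8]>>[NH:2]=[CH2:9].CN(C)[O:4][CH3:8]`. C8-O4 forms, C8-N2 breaks and C9-O4 breaks. The steps classed with this one are steps that start from one molecule, taken from two public data sets and computed anew; they share one pattern of bonds with it: a carbon-oxygen bond forms, a carbon-nitrogen bond breaks, a carbon-oxygen bond breaks and a carbon-nitrogen single bond becomes a double bond. Membership goes by the changing bonds and by which of them share an atom, not by what else the molecule bears; the largest member has 10 non-hydrogen atoms.

What is the starting molecule? It is one open chain, `CN(C)[O:4][CH2:9][NH:2][CH3:8]`. O4 is bonded to the dimethylamino nitrogen and to the methylene carbon C9. C9 carries two hydrogens and links O4 to N2. N2 bears one hydrogen and the methyl carbon C8.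

What becomes of the atoms at these bonds? The methyl carbon C8 changes partner from N2 to O4. In the same step C9-N2 rises to a double bond.

Which atoms take part at the saddle point? There C8, O4, C9 and N2 form a ring of four atoms.

What comes out? Two molecules. One is the imine `[CH2:9]=[NH:2]`, in which N2 now bears one hydrogen and C9 bears two. The other is `[CH3:8][O:4]N(C)C`, in which O4 bears the methyl carbon C8 in place of C9.

Both barriers count from the minimum at the reactant end of the path, at B3LYP-D3(BJ)/def2-SVP in the gas phase, with geometries and harmonic frequencies of that level; in this class one molecule passes through the saddle point. Zero-point energy is what a molecule's vibrations keep at absolute zero; a barrier takes in its change from starting point to saddle point. This step's barrier is 82.8 kcal/mol in electronic energy and 78.7 kcal/mol with zero-point energy: a correction of -4.1 kcal/mol. Among 134 steps of this class the correction runs from -4.0 kcal/mol to -2.3 kcal/mol in four cases of five, with -3.2 kcal/mol as its median; the step told here lies under that range. The rule to carry over: electronic barrier less 3.2 kcal/mol gives the barrier with zero-point energy, within 0.9 kcal/mol for at least four in five counted steps. The rule's answer for this step is 79.6 kcal/mol, the calculated barrier 78.7 kcal/mol; they part by 0.9 kcal/mol: inside the margin; the margin is the greater distance from the median to an end of the range, so a step past the end nearer the median may still fall inside it. B3LYP-D3(BJ)/def2-SVP puts this step's electronic barrier too low: on the same geometries ωB97M-V/def2-TZVP gives 91.0 kcal/mol.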